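`CN(C)C(=O)[C@H]1C[C@H:1]2[N:9]=[N:2][C@@H:4]1[CH:7]=[N:3]2`

Look at the drawing first, class, and see what sits on the reacting atoms. C1 carries the bridge nitrogen N9, the ring nitrogen N3 and a ring methylene group. C4 carries the bridge nitrogen N2, the imine carbon C7 and a ring carbon that holds the dimethylamide group. N2 and N9 are doubly bonded and span C1 and C4 as a bridge, while N3 is doubly bonded to C7. Leave the bridge aside and you count a six-membered ring. The whole step, with its labels, is `CN(C)C(=O)[C@H]1C[C@H:1]2[N:9]=[N:2][C@@H:4]1[CH:7]=[N:3]2>>CN(C)C(=O)[C@H]1C[CH:1]=[N:3][CH:7]=[CH:4]1.[N:2]#[N:9]`.

What has to happen here? C4-N2 breaks and N9-C1 breaks, so the bridge leaves as dinitrogen. N2-N9 rises to a triple bond. In the ring that stays behind, C4-C7 rises to a double bond, C1-N3 rises to a double bond and N3-C7 drops to a single bond. The dimethylamide group stays on its ring carbon throughout.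

What would you expect from these structures alone? The forecaster expected a single transition state with both bridge bonds lengthening and no intermediate. It reasoned that the lone pair of N3 could feed electron density toward C1 as N9-C1 stretched. C4 was thought to have no comparable donor, and the forecaster concluded that N9-C1 would change before C4-N2. The forecaster argued that a strongly exothermic step with a nitrogen-nitrogen bond already double should have no late transition state, and it judged the transition state to be central. The forecaster guessed a barrier from the conjugation that the ring should gain.

Now follow the path from the reactant end to the product end, and keep two conventions in mind. The level is B3LYP-D3(BJ)/def2-SVP in the gas phase and the energies are given in electronic energy, unless something else is named; a barrier is counted from the minimum at the reactant end of the path. Bond orders are Wiberg bond orders in the IAO basis.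

How many stages does the path have? The blind forecast that the path would run in one stage holds: the path runs in one stage.

Start with the two bridge bonds: at 4% of the stretch of the path in which the bonds change the electronic energy at B3LYP-D3(BJ)/def2-SVP in the gas phase is 2.0 kcal/mol above the minimum at the reactant end of the path, with C4-N2 at 1.62 Å (bond order 0.84), N9-C1 at 1.57 Å (0.86).

Where is the top of the climb? The transition state comes at 27% of the stretch of the path in which the bonds change. As for its position, the blind forecast that the transition state would be central does not hold: judged by how far the bond changes have come, the transition state is early.

How high is that saddle point? The climb comes out as a 7.4 kcal/mol barrier in electronic energy above the minimum at the reactant end of the path at B3LYP-D3(BJ)/def2-SVP in the gas phase. Beside it stands a 10.7 kcal/mol barrier in electronic energy above the minimum at the reactant end of the path at ωB97M-V/def2-TZVP//B3LYP-D3(BJ)/def2-SVP in the gas phase. The blind forecast of 27.0 kcal/mol for the barrier in electronic energy above the minimum at the reactant end of the path at B3LYP-D3(BJ)/def2-SVP in the gas phase lies 19.6 kcal/mol over the calculated value.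

Past the saddle point, you look at the same two bridge bonds once more: at 50% of the stretch of the path in which the bonds change the electronic energy at B3LYP-D3(BJ)/def2-SVP in the gas phase is 0.3 kcal/mol above the minimum at the reactant end of the path, with C4-N2 at 2.10 Å (bond order 0.26), N9-C1 at 2.00 Å (0.30).

Do the two bridge bonds change together or one after the other? C4-N2 reaches half of its change at 33% of the stretch of the path in which the bonds change, and N9-C1 reaches half of its change at 37% of that stretch. On the sequence, the blind forecast that N9-C1 would change before C4-N2 along the path stays open: the calculation does not settle it.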